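The exam question asks where the transition state of the step `[CH2:9]=[NH+:7][CH2-:8].Clc1cccc([C:5]#[CH:3])c1>>Clc1cccc([C:5]2=[CH:3][CH2:9][NH:7][CH2:8]2)c1` lies, how high it stands, and what the path looks like from the reactant end onward.

The answer starts at the reactant end, with two partners, `[CH2:9]=[NH+:7][CH2-:8]` and `[CH:3]#[C:5]c1cccc(Cl)c1`. The first is a chain of three heavy atoms, C9, N7 and C8. C9 is a methylene carbon joined to N7 by a double bond. N7 carries one hydrogen and the formal positive charge. C8 is a second methylene carbon, joined to N7 by a single bond, and it carries the formal negative charge. The second partner is a terminal alkyne: C3 carries one hydrogen and is joined by a triple bond to C5, and C5 is bonded to a benzene ring that has a chlorine in the meta position.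

In the product `Clc1cccc([C:5]2=[CH:3][CH2:9][NH:7][CH2:8]2)c1`, C9 is bonded to C3 and C8 to C5, so a five-membered ring closes through C5, C3, C9, N7 and C8. Two bonds form, C9-C3 and C8-C5. C9-N7 drops to a single bond. C3-C5, a triple bond on the left of the arrow, is a double bond on the right. In the product C3 keeps its hydrogen, C5 keeps the benzene ring, and N7 keeps its hydrogen and carries no formal charge.

The step drawn here, read from left to right, is a 1,3-dipolar cycloaddition of an azomethine ylide to an alkyne.

Here the level is B3LYP-D3(BJ)/def2-SVP in the gas phase, energies are told in electronic energy and a barrier is measured from the complex of the two partners, save where something else is named. By bond order is meant the Wiberg bond order in the IAO basis, by charge the IAO charge.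

Where does the transition state lie on the way? The transition state comes at 20% of the stretch of the path in which the bonds change. How high does it stand? The climb to it comes out as a 2.1 kcal/mol barrier at B3LYP-D3(BJ)/def2-SVP in the gas phase, in electronic energy, above the complex of the two partners, beside a 3.4 kcal/mol barrier at ωB97M-V/def2-TZVP//B3LYP-D3(BJ)/def2-SVP in the gas phase, in electronic energy, above the complex of the two partners. How far along their change in bond order do the forming bonds stand at the transition state? At the transition state the two forming bonds stand, on average, at 16% of their change in bond order; under 40% counts as early and over 60% as late, so it is early; the per cent of the stretch measures something else, the place on the way. The path runs in one stage.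

For C9, C3, C8 and C5, the point at 25% of the stretch of the path in which the bonds change has an electronic energy at B3LYP-D3(BJ)/def2-SVP in the gas phase of 2.0 kcal/mol above the complex of the two partners, with 2.36 Å for C9-C3 (bond order 0.28), 2.59 Å for C8-C5 (0.18). Then, for the same four atoms, the point at 99% of that stretch has an energy of -64.6 kcal/mol, with 1.56 Å for C9-C3 (bond order 0.99), 1.63 Å for C8-C5 (0.92). The point at 99% of that stretch is not the path's end: its energy stands 14.5 kcal/mol above the minimum at the product end of the path. The step has a -79.1 kcal/mol reaction energy at B3LYP-D3(BJ)/def2-SVP in the gas phase, in electronic energy, between the minima at the two ends of the path.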